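`COC(=O)[C:5](C)=[N+:2]=[N-:1].C1COC(C[C:3]#[CH:7])O1`

Two bonds have to be made, C5-C3 and N1-C7, and you can read both off the drawing: `COC(=O)[C:5](C)=[N+:2]=[N-:1].C1COC(C[C:3]#[CH:7])O1>>COC(=O)[C@@:5]1(C)[N:2]=[N:1][CH:7]=[C:3]1CC1OCCO1`. Nothing has to be broken outright, yet the drawing also shows neighbouring bonds changing. C5-N2 is a double bond on the left and drops to a single bond on the right. C3-C7 is a triple bond in `C#CCC1OCCO1` and stands as a double bond in the product.

Now, what does each partner bring? In `COC(=O)[C:5](C)=[N+:2]=[N-:1]`, C5 carries the ester group and a methyl group. N2 has a formal positive charge, and N1, at the end of the chain, has a formal negative charge. In the alkyne, C7 is the terminal carbon with its hydrogen, and C3 carries a methylene group that leads to a five-membered ring with two oxygens. So what do you get when C5 meets C3 and N1 meets C7? A new five-membered ring runs through C5, N2, N1, C7 and C3, and the product is `COC(=O)[C@@]1(C)N=NC=C1CC1OCCO1`. As drawn, from left to right, this step is a 1,3-dipolar cycloaddition of a diazo compound to an alkyne.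

At the saddle point the reacting atoms form a ring of five atoms, and the carbonyl group on C5 is s-trans. That saddle point and the minima on both sides were optimised at B3LYP-D3(BJ)/def2-SVP. Every other level in this case is a single point on those geometries.

So you have some open questions. How high is the barrier at the level that found the geometry? And how much does that number differ at each of the other levels? Here the level is B3LYP-D3(BJ)/def2-SVP in the gas phase, energies are told in electronic energy and a barrier is measured from the separated molecules, save where something else is named.

Take the shifts before the barriers. How much of the barrier at the geometry's own level hangs on its dispersion term? At B3LYP-D3(BJ)/def2-SVP, in electronic energy, the D3(BJ) dispersion term lowers the barrier, counted from the separated molecules, by 10.8 kcal/mol. Now keep the geometries and swap the level for a single point. In electronic energy in the gas phase, the change from B3LYP-D3(BJ)/def2-SVP to M06-2X/6-31G(d)//B3LYP-D3(BJ)/def2-SVP raises the barrier, counted from the separated molecules, by 2.6 kcal/mol. What about the remaining single point on those same geometries? In electronic energy in the gas phase, the change from B3LYP-D3(BJ)/def2-SVP to ωB97X-D/def2-TZVP//B3LYP-D3(BJ)/def2-SVP raises the barrier, counted from the separated molecules, by 8.5 kcal/mol.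

Now for the barriers themselves. With the saddle point and the minima on both sides kept as optimised at B3LYP-D3(BJ)/def2-SVP, the barrier in electronic energy above the separated molecules in the gas phase comes to 10.9 kcal/mol at B3LYP-D3(BJ)/def2-SVP, 21.7 kcal/mol at B3LYP/def2-SVP, 13.5 kcal/mol at M06-2X/6-31G(d) and 19.4 kcal/mol at ωB97X-D/def2-TZVP.

One more question belongs to each level: what separates the two ends of the step? At the geometry's own level you have a reaction energy of -49.3 kcal/mol between the separate, relaxed molecules of the two sides, in electronic energy at B3LYP-D3(BJ)/def2-SVP in the gas phase. Next in the same order comes a reaction energy of -38.8 kcal/mol between the separate, relaxed molecules of the two sides, in electronic energy at B3LYP/def2-SVP//B3LYP-D3(BJ)/def2-SVP in the gas phase. After that stands a reaction energy of -54.2 kcal/mol between the separate, relaxed molecules of the two sides, in electronic energy at M06-2X/6-31G(d)//B3LYP-D3(BJ)/def2-SVP in the gas phase. The remaining single point gives a reaction energy of -47.7 kcal/mol between the separate, relaxed molecules of the two sides, in electronic energy at ωB97X-D/def2-TZVP//B3LYP-D3(BJ)/def2-SVP in the gas phase.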